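`C[N:8]1[CH2:7][C@@H:2](C(F)(F)F)[C:9]1=O>>C[N:8]=[C:9]=O.FC(F)(F)[CH:2]=[CH2:7]`

`CN(C)C(=O)[C@H:2]1[CH2:7][N:8](C)[C:9]1=O>>CN(C)C(=O)[CH:2]=[CH2:7].C[N:8]=[C:9]=O`

Read from left to right, both reactions drawn here are of one class: each is a [2+2] cycloreversion of a beta-lactam to an alkene and an isocyanate.

Both reactants share one skeleton: a four-membered ring of three carbons and one nitrogen, with a carbonyl group in the ring and a methyl group on the nitrogen. The labels run alike in the two reactions: N8 is bonded to the methylene carbon C7 and to the carbonyl carbon C9, and C2 links C7 to C9. Two ring bonds break, C2-C9 and C7-N8, and the drawing shows no new bond between separate atoms. C2-C7 rises to a double bond, and N8-C9 rises to a double bond. The one group that changes is the substituent on C2. In the trifluoromethyl member it is a trifluoromethyl group; in the dimethylcarbamoyl member it is a carbonyl carbon bound to C2 and bearing a nitrogen with two methyl groups. The group thus sits directly on an atom that loses a bond. One product is methyl isocyanate, which holds N8 and C9 and is common to both reactions. The other product is an alkene with a methylene end at C7, and the varied group stays on C2.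

Either member's barrier starts from the reactant at its lowest located minimum; which barrier is the lower is said only for gaps over 1.0 kcal/mol; all barriers here come from one level, B3LYP-D3(BJ)/def2-SVP, in the gas phase; no structure is optimised anew for the other kind of energy: geometries and harmonic frequencies are those of B3LYP-D3(BJ)/def2-SVP; a free energy here means 298.15 K and an ideal gas at 1 atm for every molecule.

In electronic energy, the trifluoromethyl member has a barrier of 58.9 kcal/mol and the dimethylcarbamoyl member one of 56.5 kcal/mol; between the two lies a gap of 2.4 kcal/mol, the dimethylcarbamoyl member being the lower.

In free energy the calculation gives 54.1 kcal/mol for the trifluoromethyl member and 51.0 kcal/mol for the dimethylcarbamoyl member: the two lie 3.1 kcal/mol apart, and the dimethylcarbamoyl member has the lower barrier.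

Between electronic energy and free energy the two barriers move by -4.8 kcal/mol (the trifluoromethyl member) and -5.5 kcal/mol (the dimethylcarbamoyl member); the gap, the dimethylcarbamoyl member's barrier less the trifluoromethyl member's, goes from -2.4 kcal/mol to -3.1 kcal/mol: a move of 0.7 kcal/mol.

Taking the counted pairs of the class together, 41 pairs of 32 reactions, the sizes of the moves have these medians: 4.2 kcal/mol for a barrier, 0.6 kcal/mol for a gap; for eight of ten gaps the move is 1.0 kcal/mol or less; taken over the 12 pairs whose gap is called in electronic energy: the same order in free energy in 8, the other order in none, too close to call in 4; this pair is among those counted.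

Should a further pair of this class come up, take the gap in electronic energy as the estimate of the gap in free energy, usually to within 1.0 kcal/mol; against a gap's 0.6 kcal/mol, a barrier's own median move is 4.2 kcal/mol: twice as much or more; these numbers are on the change of the kind of energy alone, not on how true the harmonic treatment is.

For this pair the gap's move is 0.7 kcal/mol: within the 1.0 kcal/mol that covers eight cases of ten; the dimethylcarbamoyl member has the lower barrier in electronic energy and in free energy alike: the order holds.

How often such an estimate holds was counted on some computed cases of the class; for further cases it may hold less often.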